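What happens when `FC(F)C#[N+][S-]` meets `FC(F)(F)/N=C/c1ccccc1`, and how do I tell which atoms end up joined?

Start with the fork, and keep the atom labels in view, as they travel with each atom across the arrow. The same two molecules stand at the start of both paths: the dipole `FC(F)[C:7]#[N+:6][S-:9]` and its partner `FC(F)(F)/[N:5]=[CH:4]/c1ccccc1`. The dipole has three atoms in a row, C7, N6 and S9, with a formal positive charge on N6, a formal negative charge on S9 and a difluoromethyl group on C7. Its partner has a double bond between N5 and C4, a trifluoromethyl group on N5 and a phenyl group on C4. The end atoms of the dipole, C7 and S9, can pair with the two atoms of that double bond in two ways.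

One pairing is the carbon to dipole sulfur path, drawn as `FC(F)[C:7]#[N+:6][S-:9].FC(F)(F)/[N:5]=[CH:4]/c1ccccc1>>FC(F)[C:7]1=[N:6][S:9][C@@H:4](c2ccccc2)[N:5]1C(F)(F)F`. Here C7-N5 forms and S9-C4 forms.

The carbon to dipole carbon path: this way round is one of two ways in which these two partners could add; calculation alone does not settle which way such partners take in an experiment.

The drawn reaction of that second pairing is `FC(F)[C:7]#[N+:6][S-:9].FC(F)(F)/[N:5]=[CH:4]/c1ccccc1>>FC(F)[C:7]1=[N:6][S:9][N:5](C(F)(F)F)[C@@H:4]1c1ccccc1`. Here C7-C4 forms and S9-N5 forms.

Now read the two products side by side. Both products carry a five-membered ring. In `FC(F)[C:7]1=[N:6][S:9][C@@H:4](c2ccccc2)[N:5]1C(F)(F)F`, S9 is bonded to N6 and C4, and N5, with its trifluoromethyl group, is bonded to C4 and C7. In `FC(F)[C:7]1=[N:6][S:9][N:5](C(F)(F)F)[C@@H:4]1c1ccccc1`, S9 is bonded to N6 and N5, and C4, with its phenyl group, is bonded to N5 and C7. The N5-C4 bond drops to a single bond in both products. C7-N6 is drawn triple in the dipole and double in both products.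

That leaves three things open. How far have the new bonds come at each transition state? How high is each barrier? And what differs between the two transition states?

Take the bonds to begin with, where bond orders are Wiberg bond orders in the IAO basis and charges are IAO charges, at B3LYP-D3(BJ)/def2-SVP. Follow the pairing drawn at the start: on average the two forming bonds stand at 28% of their change in bond order at the transition state of the carbon to dipole sulfur path. The two atoms of the partner there carry -0.32 e on N5 and 0.04 e on C4. The other pairing comes next: on average the two forming bonds stand at 35% of their change in bond order at the transition state of the carbon to dipole carbon path. Its two partner atoms there carry -0.35 e on N5 and 0.01 e on C4. Across the pair, the transition state is early in both paths. For the balance between the two forming bonds, the synchronicity at the transition state of the carbon to dipole carbon path, 0.84, and that at the transition state of the carbon to dipole sulfur path, 0.89, are about the same.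

Now the energies. Read every energy as electronic energy at ωB97M-V/def2-TZVP on geometries from B3LYP-D3(BJ)/def2-SVP in the gas phase unless the sentence names something else, and every barrier as measured from the separated molecules. With both saddle points in hand, going from the carbon to dipole carbon path to the carbon to dipole sulfur path lowers the barrier in electronic energy above the separated molecules at ωB97M-V/def2-TZVP//B3LYP-D3(BJ)/def2-SVP in the gas phase by 7.1 kcal/mol, from 9.2 kcal/mol to 2.1 kcal/mol. On these barriers, the carbon to dipole sulfur path is favoured over the carbon to dipole carbon path, of the paths computed. Set beside that, the barrier in electronic energy above the separated molecules at B3LYP-D3(BJ)/def2-SVP in the gas phase on the carbon to dipole sulfur path, -3.7 kcal/mol, is lower than that on the carbon to dipole carbon path, 4.3 kcal/mol. The products have their own comparison: the reaction energy in electronic energy between the separate, relaxed molecules of the two sides at ωB97M-V/def2-TZVP//B3LYP-D3(BJ)/def2-SVP in the gas phase on the carbon to dipole carbon path, -40.6 kcal/mol, is higher than that on the carbon to dipole sulfur path, -45.8 kcal/mol.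

Back at the saddle points, look at the two end atoms of the dipole. At the carbon end, the charge on C7 at the transition state of the carbon to dipole sulfur path, 0.11 e, is more positive than that at the transition state of the carbon to dipole carbon path, 0.05 e. At the sulfur end, the charge on S9 at the transition state of the carbon to dipole sulfur path, 0.01 e, is more negative than that at the transition state of the carbon to dipole carbon path, 0.23 e.

Does the charge on S9 at the transition state go along with the barrier here?

In this pair the lower barrier in electronic energy above the separated molecules at ωB97M-V/def2-TZVP//B3LYP-D3(BJ)/def2-SVP in the gas phase goes with the less positive charge on S9 at the transition state.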